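`Clc1ccc([N:9]=[N+:5]=[N-:3])cc1.CS(=O)(=O)[C:2](C)=[CH2:4]`

Your question: when only the group on N9 changes, what happens to the barrier, and which other quantity changes from member to member along with it?

Let us begin with that one position. N9 is the azide nitrogen that carries an aryl ring, and four groups are tried on it: 4-chlorophenyl, 4-fluorophenyl, 3-fluorophenyl and 3-cyanophenyl. The partner stays the same each time: `[CH2:4]=[C:2](C)S(C)(=O)=O`, an alkene whose C2 bears a methyl group and a methylsulfonyl group and whose C4 is a methylene end. Here is the 4-chlorophenyl case as a labelled reaction: `Clc1ccc([N:9]=[N+:5]=[N-:3])cc1.CS(=O)(=O)[C:2](C)=[CH2:4]>>CS(=O)(=O)[C@:2]1(C)[N:3]=[N:5][N:9](c2ccc(Cl)cc2)[CH2:4]1`.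

Read it from left to right. The azide chain runs N9, N5, N3, with the aryl ring on N9. The end of the chain that carries the ring, N9, bonds to C4, and the far end, N3, bonds to C2. So two bonds form, N9-C4 and N3-C2, and none breaks as drawn. C4-C2 drops to a single bond, and N9-N5 drops to a single bond as well. Now count the neighbours in the product, `C[C@:2]1(S(C)(=O)=O)[CH2:4][N:9](c2ccc(Cl)cc2)[N:5]=[N:3]1`. C2 ends up with four: the methyl carbon, the sulfur, N3 and C4. C4 has N9, C2 and two hydrogens. N9 has its aryl carbon, N5 and C4. The product is a ring of five atoms, with the aryl ring hanging from it on N9.

All four members share this scheme. At the transition state of each one, the reacting atoms form a ring of five atoms.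

What differs, then? Only the group on the aryl ring, and that group stands outside the five reacting atoms. Look at `[N-:3]=[N+:5]=[N:9]c1ccc(Cl)cc1` and `[N-:3]=[N+:5]=[N:9]c1ccc(F)cc1`: in both, the halogen sits on the ring carbon opposite the one bonded to N9. Now look at `[N-:3]=[N+:5]=[N:9]c1cccc(F)c1` and `N#Cc1cccc([N:9]=[N+:5]=[N-:3])c1`: here the fluorine and the cyano group sit on a ring carbon with one ring carbon between it and the carbon bonded to N9. That gives two pairs by place on the ring. A second grouping goes by what is attached: three members carry a halogen, chlorine or fluorine, and the 3-cyanophenyl member carries the cyano group. The 4-fluorophenyl and 3-fluorophenyl members have one atom at two different places, and the 3-fluorophenyl and 3-cyanophenyl members have two different groups at one place.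

Keep these questions in mind. How high is the barrier in each member? How much energy does each reaction release overall? What do the two new bonds look like at the top of the climb?

We start with the barriers, and for those we need a common footing: energies are given in electronic energy at ωB97M-V/def2-TZVP//B3LYP-D3(BJ)/def2-SVP in the gas phase and a barrier is counted from the separated molecules, unless something else is named. In the pair with the halogen on the opposite carbon, the barrier in electronic energy above the separated molecules at ωB97M-V/def2-TZVP//B3LYP-D3(BJ)/def2-SVP in the gas phase for the 4-chlorophenyl member, 17.4 kcal/mol, and that for the 4-fluorophenyl member, 16.9 kcal/mol, are about the same. In the pair with one ring carbon between, the barrier in electronic energy above the separated molecules at ωB97M-V/def2-TZVP//B3LYP-D3(BJ)/def2-SVP in the gas phase for the 3-fluorophenyl member, 18.2 kcal/mol, and that for the 3-cyanophenyl member, 18.5 kcal/mol, are about the same. The four barriers span a range of 1.6 kcal/mol between the lowest and the highest value of the barrier in electronic energy above the separated molecules at ωB97M-V/def2-TZVP//B3LYP-D3(BJ)/def2-SVP in the gas phase in the series.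

Now we take one quantity at a time. Does the reaction energy change from member to member along with the barrier? In rising order of the reaction energy in electronic energy between the separate, relaxed molecules of the two sides at ωB97M-V/def2-TZVP//B3LYP-D3(BJ)/def2-SVP in the gas phase: the 3-cyanophenyl member, -32.8 kcal/mol, and the 3-fluorophenyl member, -32.7 kcal/mol, and the 4-chlorophenyl member, -32.5 kcal/mol, and the 4-fluorophenyl member, -32.4 kcal/mol, about the same.

Next comes the geometry. Each saddle point holds two partial bonds, and we can ask which of the two is the shorter in each member. In the pair with the halogen on the opposite carbon, N3-C2 at the transition state of the 4-chlorophenyl member, 2.18 Å, is longer than N9-C4, 2.11 Å, and N9-C4 at the transition state of the 4-fluorophenyl member, 2.11 Å, is shorter than N3-C2, 2.18 Å. In the pair with one ring carbon between, N9-C4 at the transition state of the 3-fluorophenyl member, 2.13 Å, is shorter than N3-C2, 2.20 Å, and N3-C2 at the transition state of the 3-cyanophenyl member, 2.19 Å, is longer than N9-C4, 2.14 Å.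

A distance between atoms is one measure, and bond order is another. The bond orders are of Wiberg's kind, in the IAO basis, at B3LYP-D3(BJ)/def2-SVP. How far have the two new bonds come at the saddle point? On average the two forming bonds stand at 35% of their change in bond order at the transition state of the 4-chlorophenyl member, and on average the two forming bonds stand at 35% of their change in bond order at the transition state of the 4-fluorophenyl member. In the pair with one ring carbon between, on average the two forming bonds stand at 33% of their change in bond order at the transition state of the 3-fluorophenyl member, and on average the two forming bonds stand at 33% of their change in bond order at the transition state of the 3-cyanophenyl member.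

Is one of the two bonds further on than the other? N9-C4 and N3-C2 are about equally far along at the transition state of the 4-chlorophenyl member, and N9-C4 and N3-C2 are about equally far along at the transition state of the 4-fluorophenyl member. Put to the remaining pair, the question has this answer: N9-C4 and N3-C2 are about equally far along at the transition state of the 3-fluorophenyl member, and N9-C4 and N3-C2 are about equally far along at the transition state of the 3-cyanophenyl member.

Synchronicity is the number for how evenly the two bonds change. The calculation finds a synchronicity of 0.95 at the transition state of the 4-chlorophenyl member and a synchronicity of 0.95 at the transition state of the 4-fluorophenyl member. Beside these stand a synchronicity of 0.96 at the transition state of the 3-fluorophenyl member and a synchronicity of 0.97 at the transition state of the 3-cyanophenyl member.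

One question remains: where on the path does the saddle point lie in these four reactions? The transition state is early in all four members.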